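I start with the two molecules as drawn. The aldehyde is `C[CH:6]=[O:5]`: C6 carries a methyl group, a hydrogen and the doubly bonded O5. The enol is `C/[CH:4]=[CH:3]\[OH:9]`: C4 carries a methyl group and is doubly bonded to C3, and C3 carries the hydroxyl oxygen O9, which holds H9. The product is `C[CH:6]([OH:5])[CH:4](C)[CH:3]=[O:9]`.

Now I compare both sides, bond by bond. C6-C4 forms; this is the new carbon-carbon bond. O5-H9 forms, and O9-H9 breaks, so the hydrogen passes from one oxygen to the other. C3-C4 drops to a single bond. C3-O9 rises to a double bond, which gives the new aldehyde group. C6-O5 drops to a single bond, which gives the alcohol.

I count the atoms involved: C6, O5, H9, O9, C3, C4. At the saddle point the reacting atoms form a ring of six atoms. All six changes belong to this one step.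

How high is the climb to that saddle point? I need a convention before any energy: the level is B3LYP-D3(BJ)/def2-SVP in the gas phase and the energies are given in electronic energy, unless something else is named; a barrier is counted from the separated molecules. The saddle point and the minima on both sides were optimised there, and every other level is a single point on those geometries. For the geometry's own level the calculation gives a barrier of 7.7 kcal/mol in electronic energy above the separated molecules at B3LYP-D3(BJ)/def2-SVP in the gas phase.

How far does this number move when the level changes? I begin with the same level stripped of its dispersion term. There the calculation gives a barrier of 14.1 kcal/mol in electronic energy above the separated molecules at B3LYP/def2-SVP//B3LYP-D3(BJ)/def2-SVP in the gas phase. Set against the geometry's own level, at B3LYP-D3(BJ)/def2-SVP, in electronic energy, the D3(BJ) dispersion term lowers the barrier, counted from the separated molecules, by 6.4 kcal/mol.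

Next I change the level altogether. The calculation gives a barrier of 12.5 kcal/mol in electronic energy above the separated molecules at M06-2X/def2-TZVP//B3LYP-D3(BJ)/def2-SVP in the gas phase. As for the shift, in electronic energy in the gas phase, the change from B3LYP-D3(BJ)/def2-SVP to M06-2X/def2-TZVP//B3LYP-D3(BJ)/def2-SVP raises the barrier, counted from the separated molecules, by 4.8 kcal/mol.

One level remains. For it the calculation gives a barrier of 14.1 kcal/mol in electronic energy above the separated molecules at ωB97M-V/def2-TZVP//B3LYP-D3(BJ)/def2-SVP in the gas phase. As for its shift, in electronic energy in the gas phase, the change from B3LYP-D3(BJ)/def2-SVP to ωB97M-V/def2-TZVP//B3LYP-D3(BJ)/def2-SVP raises the barrier, counted from the separated molecules, by 6.4 kcal/mol.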